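The bonds at issue carry the labels of the reaction `C[C@]1(C=O)C[C@:6]2(C)[N:3]=[N:4][C@H:1]1[N:8]=[N:7]2>>C[C@]1(C=O)C[C:6](C)=[N:3][N:4]=[CH:1]1.[N:8]#[N:7]`: C6-N7 and N8-C1 break, C6-N3 rises to a double bond, C1-N4 rises to a double bond, N4-N3 drops to a single bond, and N7-N8 rises to a triple bond. In the reactant `C[C@]1(C=O)C[C@:6]2(C)[N:3]=[N:4][C@H:1]1[N:8]=[N:7]2`, C1 and C6 are bridgeheads joined by three bridges: the pair N4 and N3, the pair N8 and N7, and a two-carbon bridge. C6 carries a methyl group, and the bridge carbon bonded to C1 carries a methyl group and an aldehyde group. Removal of the bridge of N7 and N8 leaves the six-membered ring of `CC1=NN=C[C@@](C)(C=O)C1` and sets free `N#N`. The step drawn here, read from left to right, is a retro-Diels-Alder loss of dinitrogen from the bicyclic adduct of an azine and an alkene.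

The saddle point of this step and the minima on both sides were optimised at B3LYP-D3(BJ)/def2-SVP, and each other level named here is a single point on those geometries. What does each of those levels do to the barrier, and how high is the barrier at each? What energy does the step give off at each? Energies are given in electronic energy at B3LYP-D3(BJ)/def2-SVP in the gas phase, unless something else is named, and a barrier is counted from the reactant at its lowest located minimum.

Take the basis set in isolation. Set against B3LYP-D3(BJ)/def2-SVP, B3LYP-D3(BJ)/def2-TZVP//B3LYP-D3(BJ)/def2-SVP lowers the barrier, counted from the reactant at its lowest located minimum, by 1.4 kcal/mol, both in electronic energy in the gas phase. Next comes a second level with that same basis set, and set against B3LYP-D3(BJ)/def2-SVP, M06-2X/def2-TZVP//B3LYP-D3(BJ)/def2-SVP raises the barrier, counted from the reactant at its lowest located minimum, by 1.6 kcal/mol, both in electronic energy in the gas phase. Two levels remain, each with the basis set of the geometry's own level. For the first of them, set against B3LYP-D3(BJ)/def2-SVP, PBE0-D3(BJ)/def2-SVP//B3LYP-D3(BJ)/def2-SVP raises the barrier, counted from the reactant at its lowest located minimum, by 3.4 kcal/mol, both in electronic energy in the gas phase. For the second, set against B3LYP-D3(BJ)/def2-SVP, ωB97X-D/def2-SVP//B3LYP-D3(BJ)/def2-SVP raises the barrier, counted from the reactant at its lowest located minimum, by 4.3 kcal/mol, both in electronic energy in the gas phase.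

Now the barriers themselves, in the same order of levels, headed by the geometry's own. On the geometries optimised at B3LYP-D3(BJ)/def2-SVP, the saddle point's and those of the minima on both sides, the barrier in electronic energy above the reactant at its lowest located minimum in the gas phase comes to 9.4 kcal/mol at B3LYP-D3(BJ)/def2-SVP, 8.0 kcal/mol at B3LYP-D3(BJ)/def2-TZVP, 11.0 kcal/mol at M06-2X/def2-TZVP, 12.8 kcal/mol at PBE0-D3(BJ)/def2-SVP and 13.8 kcal/mol at ωB97X-D/def2-SVP.

What separates the bicyclic reactant from the two products once they have parted? The step comes out with a -33.5 kcal/mol reaction energy in electronic energy between the separate, relaxed molecules of the two sides at B3LYP-D3(BJ)/def2-SVP in the gas phase. Next in that order stands a -38.9 kcal/mol reaction energy in electronic energy between the separate, relaxed molecules of the two sides at B3LYP-D3(BJ)/def2-TZVP//B3LYP-D3(BJ)/def2-SVP in the gas phase, and then a -39.0 kcal/mol reaction energy in electronic energy between the separate, relaxed molecules of the two sides at M06-2X/def2-TZVP//B3LYP-D3(BJ)/def2-SVP in the gas phase. The row ends with a -25.4 kcal/mol reaction energy in electronic energy between the separate, relaxed molecules of the two sides at PBE0-D3(BJ)/def2-SVP//B3LYP-D3(BJ)/def2-SVP in the gas phase, and finally a -32.3 kcal/mol reaction energy in electronic energy between the separate, relaxed molecules of the two sides at ωB97X-D/def2-SVP//B3LYP-D3(BJ)/def2-SVP in the gas phase.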